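`CC(C)(C)[C:4]1=[C:10](C(F)F)[C:5](=[O:6])[C:2](=[O:7])[O:8]1>>CC(C)(C)[C:4]([C:10](C(F)F)=[C:5]=[O:6])=[O:8].[C-:2]#[O+:7]`

`CC(=O)[C:10]1=[C:4](C(C)(C)C)[O:8][C:2](=[O:7])[C:5]1=[O:6]>>CC(=O)[C:10]([C:4](C(C)(C)C)=[O:8])=[C:5]=[O:6].[C-:2]#[O+:7]`

As drawn, from left to right, either reaction is a loss of carbon monoxide from a furan-2,3-dione to an alpha-oxoketene.

The difluoromethyl member and the acetyl member share the same ring and the same bond changes. Each reactant is a five-membered ring of O8, C2, C5, C10 and C4. C2 carries the carbonyl oxygen O7 and C5 the carbonyl oxygen O6, giving two adjacent carbonyl groups, and O8 links C2 to C4. A ring double bond joins C4 to C10, and C4 bears a tert-butyl group in both members.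

Two bonds break and none forms: O8-C2 and C2-C5. C2 leaves the ring with O7 as carbon monoxide, C2-O7 rises to a triple bond, and the ring opens to a chain. In that chain, O8-C4 rises to a double bond, the ketone at C4. C10-C4 drops to a single bond. C5-C10 rises to a double bond, the ketene unit running from C10 through C5 to O6.

The one group that is changed sits on C10: a difluoromethyl group in the difluoromethyl member, an acetyl group in the acetyl member. C10 stands next to C5, one end of the breaking C2-C5 bond, and is itself an end of C5-C10 and C10-C4. The other product of each member is the alpha-oxoketene, which carries that member's group on C10.

The kind of energy and the level stay the same throughout: electronic energy, at B3LYP-D3(BJ)/def2-SVP; for either member a barrier is the height above the reactant at its lowest located minimum; the geometries come from the gas phase for both media; which barrier is the lower is said only for gaps over 1.0 kcal/mol. In the gas phase the calculation gives 34.4 kcal/mol for the difluoromethyl member and 33.2 kcal/mol for the acetyl member; between the two lies a gap of 1.2 kcal/mol, the acetyl member being the lower. In a conductor-like polarizable continuum model of acetonitrile one finds a barrier of 37.3 kcal/mol for the difluoromethyl member and of 35.8 kcal/mol for the acetyl member; between the two lies a gap of 1.5 kcal/mol, the acetyl member being the lower. The barriers move by +2.9 kcal/mol for the difluoromethyl member and by +2.6 kcal/mol for the acetyl member between the gas phase and the conductor-like model of acetonitrile: the gap (the acetyl member's barrier less the difluoromethyl member's) goes from -1.2 kcal/mol to -1.5 kcal/mol and so moves by 0.3 kcal/mol. Over 345 counted pairs, made of 238 reactions of this class, 3.0 kcal/mol is the median size of a barrier's move and 0.4 kcal/mol that of a gap's; eight of ten gaps move by 0.9 kcal/mol or less; among the 196 pairs with a called gap in the gas phase the order is the same in the conductor-like model of acetonitrile for 183, the other way round for none and too close to call for 13; this pair is one of those counted. For a further pair of this class, take the gap in the gas phase as the estimate of the gap in the conductor-like model of acetonitrile, usually to within 0.9 kcal/mol; against a gap's 0.4 kcal/mol, a barrier's own median move is 3.0 kcal/mol: twice as much or more; these numbers leave aside how near the continuum model comes to the truth. For this pair the gap's move is 0.3 kcal/mol: within the 0.9 kcal/mol of eight in ten; and the order stands: the lower barrier is the acetyl member's in the gas phase and in the conductor-like model of acetonitrile.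

How often such an estimate holds was counted on some computed cases of the class; for further cases it may hold less often.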